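`O=[C:9]=[CH:3]Cl.C1CC([CH:4]=[O:1])C1>>O=[C:9]1[C@H:3](Cl)[C@@H:4](C2CCC2)[O:1]1`

`O=[C:9]=[CH:3]Cl.FC(F)(F)c1cccc([CH:4]=[O:1])c1>>O=[C:9]1[C@H:3](Cl)[C@@H:4](c2cccc(C(F)(F)F)c2)[O:1]1`

The two reactions drawn here belong to one class: read from left to right, each is a [2+2] cycloaddition of a ketene with a carbonyl compound to a beta-lactone.

Chloroketene is the partner in both the cyclobutyl member and the 3-(trifluoromethyl)phenyl member, and the reacting atoms carry the same labels in each. Its central carbon C9 bears the terminal oxygen and is doubly bonded to C3, which holds a chlorine and a hydrogen. The second molecule in each member is an aldehyde, whose carbonyl carbon C4 is doubly bonded to O1 and holds one hydrogen. In both members two bonds form, C3-C4 and C9-O1, and no bond is drawn as broken. C3-C9 drops to a single bond, and C4-O1 drops to a single bond. Each product contains a four-membered ring. That ring runs from O1 through C9, C3 and C4 back to O1, with C9 keeping its exocyclic oxygen and C3 its chlorine. The one group that is changed sits directly on C4, an atom that gains a bond in the reaction, and each product retains it there. In the cyclobutyl member this group is a saturated four-membered carbon ring. In the 3-(trifluoromethyl)phenyl member it is a benzene ring bonded directly to C4. The trifluoromethyl group stands at the meta position of that benzene ring, neither on a reacting atom nor next to one.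

The barriers are told in electronic energy, in the gas phase; for either member a barrier is the height above the separated molecules; the energies at both levels rest on the geometries optimised at B3LYP-D3(BJ)/def2-SVP; which barrier is the lower is said only for gaps over 1.0 kcal/mol.

At B3LYP-D3(BJ)/def2-SVP the calculation gives 10.9 kcal/mol for the cyclobutyl member and 9.8 kcal/mol for the 3-(trifluoromethyl)phenyl member, a gap of 1.1 kcal/mol with the 3-(trifluoromethyl)phenyl member as the lower.

At B3LYP-D3(BJ)/def2-TZVP the barrier is 13.3 kcal/mol for the cyclobutyl member and 12.1 kcal/mol for the 3-(trifluoromethyl)phenyl member; between the two lies a gap of 1.2 kcal/mol, the 3-(trifluoromethyl)phenyl member being the lower.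

Between B3LYP-D3(BJ)/def2-SVP and B3LYP-D3(BJ)/def2-TZVP the two barriers move by +2.4 kcal/mol (the cyclobutyl member) and +2.3 kcal/mol (the 3-(trifluoromethyl)phenyl member); the 3-(trifluoromethyl)phenyl member's barrier less the cyclobutyl member's makes a gap of -1.1 kcal/mol before the change and of -1.2 kcal/mol after, a move of 0.1 kcal/mol.

Among 461 counted pairs that 357 reactions of the class form, by size, the median move is 2.8 kcal/mol for a barrier and 0.4 kcal/mol for a gap, and eight gaps of ten move by 0.8 kcal/mol or less; 338 of the pairs have a gap that is called at B3LYP-D3(BJ)/def2-SVP: at B3LYP-D3(BJ)/def2-TZVP the order is kept in 323 of these, turned round in none and too close to call in 15; the count holds this pair too.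

When a further pair of the class is taken up, the gap at B3LYP-D3(BJ)/def2-SVP stands for the gap at B3LYP-D3(BJ)/def2-TZVP, give or take 0.8 kcal/mol in eight cases of ten; against a gap's 0.4 kcal/mol, a barrier's own median move is 2.8 kcal/mol: twice as much or more; what is counted is how the change of level carries through a pair, not the error of either level.

Worked on this pair: a move of 0.1 kcal/mol, within the 0.8 kcal/mol that eight of ten keep; and the order stands: the lower barrier is the 3-(trifluoromethyl)phenyl member's at B3LYP-D3(BJ)/def2-SVP and at B3LYP-D3(BJ)/def2-TZVP.

How often such an estimate holds was counted on some computed cases of the class; for further cases it may hold less often.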